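The forecaster had the drawing, the bonds that change, the level, the medium and the question asked; it had no number from the calculation. The step as drawn is `CS[c:4]1o[cH:1][cH:6][cH:2]1.FC(F)C[CH:9]=[O:5]>>CS[C@@:4]12O[C@@H:1]([CH:6]=[CH:2]1)[C@@H:9](CC(F)F)[O:5]2`. As drawn, from left to right, this step is a hetero-Diels-Alder reaction of a diene with a heterodienophile. Partner A is `CS[c:4]1[cH:2][cH:6][cH:1]o1`, which bears C1, C2, C4 and C6, and partner B is `[O:5]=[CH:9]CC(F)F`, which bears O5 and C9.

Start with what the drawing shows. Partner A is a five-membered ring of four carbons and one oxygen, and C1 and C4 are the two ring carbons joined to that oxygen. C4 carries the methylthio group, while C1 carries only hydrogen. Partner B is an aldehyde with a difluoroethyl chain on its carbonyl carbon C9. Two bonds form: C1-C9 and C4-O5. In the product, C9-O5 drops to a single bond, C1-C6 and C2-C4 drop to single bonds, and C6-C2 rises to a double bond.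

The forecaster judged that both partners would be reluctant. The ring would have to give up its ring stabilization. The forecaster reasoned that an aldehyde carbonyl would be a weak partner with no Lewis acid pulling on its oxygen. Bringing two molecules into one should also add an entropic penalty. All of these costs should land on the barrier. The methylthio group should feed electron density into the ring toward C1. The forecaster reasoned that C1 would then be the nucleophilic end and that C9 would be the electrophilic end. The forecaster expected the C1-C9 bond to be partly formed at the transition state. The forecaster expected the C4-O5 bond to stay long, since it would have to close at the carbon bearing the sulfur. The forecaster reasoned that the step would be close to balanced or uphill in free energy, so the transition state should sit around the middle of the path.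

Now the calculation, and the energies come with a convention: here the level is ωB97M-V/def2-TZVP//B3LYP-D3(BJ)/def2-SVP in the gas phase, energies are told in free energy (harmonic, 1 atm) and a barrier is measured from the separated molecules, save where something else is named. Comparing the two sides of the drawing, the calculation arrives at a reaction energy that comes to 16.5 kcal/mol in free energy (harmonic, 1 atm) between the separate, relaxed molecules of the two sides at ωB97M-V/def2-TZVP//B3LYP-D3(BJ)/def2-SVP in the gas phase. On the way there the path meets a barrier that comes to 16.0 kcal/mol in electronic energy above the separated molecules at B3LYP-D3(BJ)/def2-SVP in the gas phase. Turning to free energy across several methods, level after level on the same structures (the saddle point and the minima on both sides, from B3LYP-D3(BJ)/def2-SVP), the barrier in free energy (harmonic, 1 atm) above the separated molecules in the gas phase reads 32.2 kcal/mol at B3LYP-D3(BJ)/def2-SVP, 31.4 kcal/mol at B3LYP-D3(BJ)/6-31G(d), 35.9 kcal/mol at B3LYP-D3(BJ)/def2-TZVP, 34.4 kcal/mol at ωB97X-D/def2-SVP and 34.7 kcal/mol at ωB97M-V/def2-TZVP. The blind forecast of 33.0 kcal/mol for the barrier in free energy (harmonic, 1 atm) above the separated molecules at ωB97M-V/def2-TZVP//B3LYP-D3(BJ)/def2-SVP in the gas phase came out 1.7 kcal/mol too low, which counts as a hit.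

Bending each molecule into its saddle-point shape has a price, and the electronic distortion energy of partner B at B3LYP-D3(BJ)/def2-SVP in the gas phase, 24.4 kcal/mol, is smaller than that of partner A, 29.3 kcal/mol. Against that stands an electronic interaction energy of -37.6 kcal/mol between the two distorted partners at the transition state at B3LYP-D3(BJ)/def2-SVP in the gas phase.

The path runs in one stage. At the transition state the reacting atoms form a ring of six atoms, in the endo arrangement. The carbon-carbon link in the optimised saddle point has C1-C9 measuring 1.77 Å at the transition state; the forecast of 2.05 Å for C1-C9 came out 0.28 Å too long. For comparison, the finished product has C1-C9 measuring 1.57 Å at the product end of the path. The carbon-oxygen link has C4-O5 measuring 2.14 Å at the transition state; the forecast of 2.45 Å for C4-O5 came out 0.31 Å too long. In the finished product it shows C4-O5 measuring 1.46 Å at the product end of the path.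

To see how far the bonds have come, lengths give way to electron counts: bond orders are Wiberg bond orders in the IAO basis and charges are IAO charges, at B3LYP-D3(BJ)/def2-SVP. Between the two molecules, partner A has given up 0.37 e of charge at the transition state. On the orbital side, the gap from the HOMO of partner A to the LUMO of partner B at B3LYP-D3(BJ)/def2-SVP, 4.7 eV, is smaller than the gap from the HOMO of partner B to the LUMO of partner A at B3LYP-D3(BJ)/def2-SVP, 7.3 eV. The saddle point carries C1-C9 with a bond order of 0.67 at the transition state and C4-O5 with a bond order of 0.28. In the old ring it shows C6-C2 with a bond order of 1.65, C1-C6 with a bond order of 1.15 and C2-C4 with a bond order of 1.20. The carbonyl stands with C9-O5 with a bond order of 1.30. Along the path C4-O5 lags behind C1-C9. C1-C9 has made 71% of its change in bond order at the transition state, and C4-O5 has made 32% of its change in bond order. The two forming bonds have made 52% of their change in bond order on average. The blind forecast that the transition state would be central holds: the transition state is central.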